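I start with the step as drawn: `C(SC(=S)C1[C:5](=[CH:4]C(CC=1Nc1ccc(Br)cc1)(C)C)[O:9][CH2:1][CH:3]=[CH2:8])CCC>>[CH2:8]([C@H:4]1[C:5](C(=C(CC1(C)C)Nc1ccc(cc1)Br)C(=S)SCCCC)=[O:9])[CH:3]=[CH2:1]`. The forecaster thought of a neutral ether with no charge separation. The drawing shows the Claisen rearrangement of an allyl enol ether.

I read the drawn changes for myself. C8-C4 forms. C1-O9 breaks. C5-C4 becomes single, and O9-C5 turns into a double bond. C3-C1 becomes double, and C8-C3 falls to a single bond. In the product, C4 carries the allyl group through C8, and C5 is a ketone carbon. The six-membered carbon ring is drawn on both sides.

Now the forecast, one commitment at a time. The forecaster reasoned that the barrier should resemble that of the parent system. The forecaster argued that O9 would take on enolate-like character as C1-O9 weakened, and that the neighbouring anilino and thiocarbonyl unit would stabilise it. It reasoned that the conjugated ketone of the product would give a good driving force, so the barrier should fall. The forecaster judged that the two methyl groups beside C4 would work against this. One methyl group should lie on the attacking face, and that should raise the energy. The forecaster concluded that these effects would roughly cancel and that the barrier would lie slightly below the parent value.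

Then the geometry. The forecaster pictured a dissociative transition state. It reasoned that the stabilised enolate-like fragment would stretch C1-O9 somewhat beyond the parent's length. It expected C8-C4 to remain long because of the adjacent carbon with its two methyl groups.

I turn to the calculation. Barriers count from the reactant-side minimum, as gas-phase electronic energy. Energies and coordinates were obtained with OrbMol v2 (a neural network potential).

Height comes next. The computation yields a barrier of 29.6 kcal/mol. The blind forecast of 29.0 kcal/mol for the barrier came out 0.6 kcal/mol too low. The path was followed from one initial conformer.

I also want the balance of the step. Here I read a reaction energy of -23.5 kcal/mol between the minima at either end.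

Now the bonds themselves. Wiberg bond orders stem from GFN2-xTB. The two drawn changes come as C8-C4 with a bond order of 0.33 at the saddle point and C1-O9 with a bond order of 0.50. Around C5 I see C5-C4 with a bond order of 1.43 and O9-C5 with a bond order of 1.31. In the allyl unit I see C3-C1 with a bond order of 1.33 and C8-C3 with a bond order of 1.56.

Lengths are what I need now. The breaking bond appears in the reactant with a C1-O9 length of 1.43 Å at the start of the path. The transition state has C1-O9 at 1.83 Å at the saddle. The guess of 2.05 Å for C1-O9 came out 0.22 Å too long.

I move to the forming bond. The product has a C8-C4 length of 1.54 Å at the product end of the path. The transition state has C8-C4 measuring 2.23 Å at the saddle point. The guess of 2.40 Å for C8-C4 proved 0.17 Å too long. The potential approximates ωB97M-V with def2-TZVPD. One shift fitted to DFT on related steps lowered the energy of the saddle point by three tenths of a kcal/mol.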